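The question is which bonds change between the labelled atoms in this step, what each reacting atom bears at the end, and what barrier the step has. In `CC(=O)[CH:5]=[N+:6]=[N-:9]`, C5 bears one hydrogen and an acetyl group, whose carbonyl carbon stands directly next to this reacting atom. C5 is double-bonded to N6, which carries a formal positive charge, and the terminal N9 carries a formal negative charge. In `CO[C:3](C)=[CH2:2]`, C3 bears a methoxy group and a methyl group and is double-bonded to C2, a methylene end with two hydrogens. The step as drawn is `CC(=O)[CH:5]=[N+:6]=[N-:9].CO[C:3](C)=[CH2:2]>>CO[C@@:3]1(C)[C@H:5](C(C)=O)[N:6]=[N:9][CH2:2]1`. As drawn, from left to right, this step is a 1,3-dipolar cycloaddition of a diazo compound to an alkene.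

Two bonds form. C5-C3 is a new bond that joins the carbon bearing the acetyl group to the carbon bearing the methoxy group. N9-C2 is a new bond that joins the terminal nitrogen to the methylene end. C5-N6 drops to a single bond, and C3-C2 drops to a single bond. At the saddle point the reacting atoms form a ring of five atoms, and the acetyl group's carbonyl is s-trans to the C5-N6 bond. The neutral product `CO[C@@:3]1(C)[C@H:5](C(C)=O)[N:6]=[N:9][CH2:2]1` holds a ring of five atoms with a double bond between its two nitrogens. In that ring C3 keeps its methoxy and methyl groups, C5 keeps its hydrogen and acetyl group, and C2 is a methylene group bonded to N9. C3 and C5 are both drawn as stereocentres. On geometries from B3LYP-D3(BJ)/def2-SVP throughout: electronic energies in the gas phase, with barriers from the separated molecules. At M06-2X/def2-TZVP this step's barrier is 27.6 kcal/mol, at ωB97M-V/def2-TZVP 26.0 kcal/mol: a move by -1.6 kcal/mol. For that change the class's median is -1.5 kcal/mol over 633 steps computed alike; eight of ten lie between -2.0 kcal/mol and -0.9 kcal/mol; this step lies inside that span. What to allow for on a next step of this class computed alike: 0.6 kcal/mol around the barrier at M06-2X/def2-TZVP with the class's median added, as in eight of ten or more of these steps. For this step the sum is 26.1 kcal/mol and the barrier at ωB97M-V/def2-TZVP 26.0 kcal/mol: 0.1 kcal/mol apart, within the allowance.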